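`CC1([CH:2]=[C:4]=N)CN1.[H][H]`

Let us put the changes on the board. C2-Ha forms, C4-Hb forms, and Ha-Hb breaks; between the two carbons, C2-C4 is drawn double in the reactant and single in the product. The whole step is `CC1([CH:2]=[C:4]=N)CN1.[H][H]>>[H]/N=[CH:4]/[CH2:2]C1(C)CN1`.

What are we looking at? The reactant `CC1([CH:2]=[C:4]=N)CN1` holds a three-membered ring of two carbons and a nitrogen. One ring carbon bears a methyl group and, beside it, the chain that reacts. C2 is the chain carbon bonded to that ring carbon, and it carries one hydrogen. C4 is bonded to C2 on one side and doubly bonded to the terminal nitrogen on the other, so it sits in the middle of two cumulated double bonds. The partner is dihydrogen, `[H][H]`. In the product `[H]/N=[CH:4]/[CH2:2]C1(C)CN1`, C2 has become a methylene carbon, C4 carries Hb, and the double bond to nitrogen remains.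

The four reacting atoms, C2, C4, Hb and Ha, make a ring of four at the saddle point. The two carbons are unlike: one has the aziridine ring as neighbour, the other the nitrogen. So we have questions. How close has each hydrogen come to its carbon at the saddle point? How much of the bond between the hydrogens is left there? Does one hydrogen carry charge that the other does not?

On distances, the calculation gives 1.72 Å for C2-Ha and 1.34 Å for C4-Hb and 0.98 Å for Ha-Hb at the transition state.

Distances alone do not tell us shares of change, and for those we need a convention: the charges are IAO charges and the bond orders are of Wiberg's kind, in the IAO basis, at B3LYP-D3(BJ)/def2-SVP on the data set's geometries. For the two new bonds the calculation finds that the bond order of C2-Ha at the transition state, 0.25, is smaller than that of C4-Hb, 0.49. In terms of progress, C2-Ha has made 27% of its change in bond order at the transition state, and C4-Hb has made 53% of its change in bond order. Put side by side, at the transition state, C4-Hb is further along than C2-Ha. For the dihydrogen bond, Ha-Hb has made 65% of its change in bond order at the transition state. Between the carbons we find C2-C4 with a bond order of 1.41.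

Where does the charge sit in the four-membered ring? The calculation gives Ha with a charge of 0.17 e and C2 with a charge of -0.25 e. On the other side of the ring it gives Hb with a charge of 0.06 e and C4 with a charge of 0.11 e.

Does the saddle point look like the reactants or like the product? By the calculated bond orders, on average the three forming and breaking bonds stand at 48% of their change in bond order at the transition state, and this is a central transition state.

Now the energies, and a word on bookkeeping: what follows is electronic energy at B3LYP-D3/TZVP in the gas phase wherever nothing else is named, with each barrier counted from the separate reactants, each as the data set optimised it on its own. The saddle point and the energies, at B3LYP-D3/TZVP, come from the RGD1 data set, which assigned the saddle point to this reaction with a trained classifier and reports no path followed from it at a DFT level; ours, on the data set's geometries, are the bond orders and charges, at B3LYP-D3(BJ)/def2-SVP.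

How high is the climb? The calculation gives a barrier in electronic energy at B3LYP-D3/TZVP in the gas phase (above the separate reactants, each as the data set optimised it on its own) that comes to 64.2 kcal/mol. How do the two sides compare? It gives a -37.8 kcal/mol reaction energy in electronic energy at B3LYP-D3/TZVP in the gas phase (between the molecules of the two sides, each as the data set optimised it on its own). For the way back, the calculation gives a reverse barrier of 102.0 kcal/mol in electronic energy at B3LYP-D3/TZVP in the gas phase (above the product as the data set optimised it on its own).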